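Look with me at what is drawn: `[CH2:1]=[CH:3][C@@H:8]([O:9][C:4](=[CH2:7])OC)C1CC1` and `[CH2:1]=[CH:3][C@@H:8](OCC)[O:9][C:4](=[CH2:7])OC`. In both, C4 carries a methoxy group, a methylene end C7 and O9. O9 is bound to C8, and C8 carries the vinyl unit C3 and C1. What differs? One group on C8: a cyclopropyl ring in one member, an ethoxy group in the other. That group sits on an atom that loses a bond. O9-C8 breaks, and C7-C1 forms at the other end of the chain. C4-O9 rises to a double bond and C8-C3 rises to a double bond, while C7-C4 and C3-C1 each drop to a single bond. At the transition state the reacting atoms form a ring of six atoms, a boat.

What would you expect from the structures alone? The forecaster reasoned that O9 would turn into a carbonyl oxygen and that C8 would carry a partial positive charge. Whatever stabilised that charge should lower the barrier. Both groups could do this. The cyclopropyl ring could donate through its bent ring bonds, but it could do so only in one orientation. The ethoxy oxygen should donate directly through a lone pair. The forecaster judged that this donation would outweigh the acetal stabilisation lost from the reactant. The forecaster expected the ethoxy member to have the lower barrier and guessed the size of the gap.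

Energies are given in electronic energy at ωB97M-V/def2-TZVP//B3LYP-D3(BJ)/def2-SVP in the gas phase, unless something else is named, and a barrier is counted from the reactant at its lowest located minimum. On the order of the two members, the blind forecast that the ethoxy member would have the lower barrier holds: the barrier in electronic energy above the reactant at its lowest located minimum at ωB97M-V/def2-TZVP//B3LYP-D3(BJ)/def2-SVP in the gas phase for the cyclopropyl member, 24.9 kcal/mol, is higher than that for the ethoxy member, 21.8 kcal/mol. The blind forecast of 2.5 kcal/mol for the gap by which the ethoxy member would lie below the other, both barriers taken in electronic energy above the reactant at its lowest located minimum at ωB97M-V/def2-TZVP//B3LYP-D3(BJ)/def2-SVP in the gas phase, came out 0.6 kcal/mol too small, which counts as a hit. With the two barriers side by side, the barrier in electronic energy above the reactant at its lowest located minimum at ωB97M-V/def2-TZVP//B3LYP-D3(BJ)/def2-SVP in the gas phase of the ethoxy member lies 3.1 kcal/mol below that of the cyclopropyl member.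

Now you look inside each transition state. Start with O9-C8, the bond on the atom that carries the group. How long is it? O9-C8 at the transition state of the cyclopropyl member, 1.90 Å, is shorter than that bond at the transition state of the ethoxy member, 1.94 Å. And the bond forming at the other end? C7-C1 at the transition state of the ethoxy member, 2.75 Å, is longer than that bond at the transition state of the cyclopropyl member, 2.68 Å.

How far have these two bonds come? By bond order is meant the Wiberg bond order in the IAO basis, at B3LYP-D3(BJ)/def2-SVP. The mean share of their change in bond order that the two forming and breaking bonds have made at the transition state of the cyclopropyl member, 35%, and that at the transition state of the ethoxy member, 36%, are about the same. Taking each member in turn, at the transition state of the cyclopropyl member, C7-C1 is less advanced than O9-C8, and at the transition state of the ethoxy member, O9-C8 is further along than C7-C1. Where on the path do these saddle points stand? The transition state is early in both members. How evenly do the two bonds change? The synchronicity at the transition state of the cyclopropyl member, 0.53, is larger than that at the transition state of the ethoxy member, 0.44. And where does the step end? The reaction energy in electronic energy between the separate, relaxed molecules of the two sides at ωB97M-V/def2-TZVP//B3LYP-D3(BJ)/def2-SVP in the gas phase for the cyclopropyl member, -36.8 kcal/mol, is lower than that for the ethoxy member, -35.7 kcal/mol.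

Does the C7-C1 distance at the transition state go along with the barrier?

In this pair the lower barrier in electronic energy above the reactant at its lowest located minimum at ωB97M-V/def2-TZVP//B3LYP-D3(BJ)/def2-SVP in the gas phase goes with the longer C7-C1 distance at the transition state.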